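As drawn, the step is `[BH3-:4][NH3+:5].COC[N:9]=[C:3](C)C>>[BH2:4][NH2:5].COC[NH:9][CH:3](C)C`. The step drawn here, read from left to right, is a transfer of two hydrogens from an amine borane to an imine. The amine borane carries three hydrogens on B4, among them H4, and three on N5, among them H5; B4 bears the formal negative charge and N5 the formal positive one. In the imine, C3 and N9 are joined by a double bond. C3 carries two methyl groups, and N9 carries a methoxymethyl group, whose methylene carbon stands between N9 and the ether oxygen. H4 passes from B4 to C3: B4-H4 breaks and H4-C3 forms. H5 passes from N5 to N9: H5-N5 breaks and H5-N9 forms. C3-N9 drops to a single bond. In the amine drawn as product, C3 bears the former H4 beside its two methyl groups, and N9 bears the former H5 beside the methoxymethyl group. The other product has two hydrogens each on B4 and N5 and no formal charge. The zero of every barrier is the separated molecules; no structure was relaxed in a solvent model: each such model acts on the gas-phase geometries as they are; the level is B3LYP-D3(BJ)/def2-SVP throughout, and the kind of energy is electronic. From the gas phase to a conductor-like polarizable continuum model of acetonitrile this step's barrier goes from 3.1 kcal/mol to 14.6 kcal/mol: a change of +11.5 kcal/mol. In the class as counted, 122 steps, this change of medium moves the barrier by +9.4 kcal/mol in the median; +6.9 kcal/mol to +11.1 kcal/mol covers eight of ten steps; this step belongs to those counted and lies above that span. With a further step of the class in view, the barrier in the gas phase plus 9.4 kcal/mol serves as the estimate of the one in the conductor-like model of acetonitrile, in most cases within 2.5 kcal/mol, the span's greatest distance from the median; what the margin covers is the shift's spread among the counted steps, not a model's error. On the present step 3.1 kcal/mol plus 9.4 kcal/mol comes out at 12.5 kcal/mol; the barrier computed in the conductor-like model of acetonitrile is 14.6 kcal/mol; the gap, 2.1 kcal/mol, lies inside the margin; with nothing added the gap would be 11.5 kcal/mol; the margin goes by the span's longer side, so a step past the end that lies nearer the median may still be inside it.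

How often such an estimate holds was counted on some computed cases of the class; for further cases it may hold less often.

With the geometries unchanged, a better level, ωB97M-V/def2-TZVP, gives this step a gas-phase barrier of 10.9 kcal/mol.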